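Which atoms of these two molecules end up bonded to each other, and what stands on each of those atoms?

Let us read it from the drawing: `COC(=O)C[C:8]#[N+:1][S-:9].c1coc([C:5]#[CH:7])c1>>COC(=O)C[c:8]1[n:1][s:9][cH:7][c:5]1-c1ccco1`. The step drawn here, read from left to right, is a 1,3-dipolar cycloaddition of a nitrile sulfide to an alkyne.

Take the molecule on the left of the drawing, the nitrile sulfide. Its carbon C8 is joined by a triple bond to N1, which carries the formal plus charge. S9 is bonded to N1 and carries the formal minus charge. C8 also holds a methylene group, and this methylene group is attached to the carbonyl carbon of a methyl ester.

Now the partner, an alkyne whose triple bond joins C5 and C7. C5 carries a furan ring, attached through the ring carbon next to the ring oxygen. C7 is the end of the alkyne and carries one hydrogen.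

Pair up the ends next. The new bond C8-C5 joins the carbon that holds the methylene group to the carbon that holds the furan ring. The new bond S9-C7 joins the sulfur to the alkyne carbon with the hydrogen. C8, N1, S9, C7 and C5 make up a five-membered ring in the product. Drawn as triple bonds on the left, C8-N1 and C5-C7 are ring bonds on the right. The product as drawn has no formal charges.

Every barrier here is an electronic energy at B3LYP-D3(BJ)/def2-SVP; as its zero a barrier has the separated molecules; the geometries are those optimised in the gas phase, and a solvent model enters by single-point energies on them. The barrier of this step is 2.1 kcal/mol in the gas phase, 6.8 kcal/mol in a conductor-like polarizable continuum model of acetonitrile: the change of medium shifts the barrier by +4.7 kcal/mol. Across the 413 steps counted in this class, the shifts centre on a median of +2.5 kcal/mol, with eight of ten inside +1.9 kcal/mol to +3.8 kcal/mol; this step, itself counted, lies above that span. For a further step that belongs to this class, the barrier in the conductor-like model of acetonitrile is estimated as the one in the gas phase plus 2.5 kcal/mol, plus or minus 1.3 kcal/mol (so far does the span reach from its median); the margin tells how well the one medium's barrier can stand in for the other's, nothing on the continuum model's accuracy; at 1.3 kcal/mol the margin is over half of the median's 2.5 kcal/mol: the rule says which way the barrier shifts rather than how far. On the present step 2.1 kcal/mol plus 2.5 kcal/mol comes out at 4.6 kcal/mol, and the calculation in the conductor-like model of acetonitrile has 6.8 kcal/mol, so that 2.2 kcal/mol lies between the two, outside the margin; with nothing added the gap would be 4.7 kcal/mol.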